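`O[C:9](O)=[O:3].C[C:1](C)=[CH:4][OH:6]`

Let us start with what is on the board. C1 carries two methyl groups and is double-bonded to C4. C4 carries H4 and the oxygen O6, and O6 carries H6. On the other partner, C9 carries two hydroxyl groups and is double-bonded to O3. As drawn, the reaction is `O[C:9](O)=[O:3].C[C:1](C)=[CH:4][OH:6]>>C[CH:1](C)[C:4](=[O:6])[C:9](O)(O)[OH:3]`.

Reading the two sides against each other, we count three bonds that form: C9-C4, O3-H6 and C1-H4. Two bonds break: C4-H4 and O6-H6. C4-O6 rises to a double bond, C1-C4 drops to a single bond, and C9-O3 drops to a single bond. So H4 passes from C4 to C1, and H6 passes from O6 to O3.

What would one make of this from the structures alone? The forecaster reasoned that a shift of H4 between two carbons would be costly. It thought the carbonyl at C9 a weak electrophile and the enol a modestly activated nucleophile. The forecaster expected the barrier to stand above that of an ordinary aldol-type addition. The forecaster argued that electron density pushed from C4 into the carbonyl should make O3 basic enough to pull H6 off O6. The forecaster reasoned that H4 could reach C1 only once H6 had left O6. It expected O3-H6 to lead and C1-H4 to complete past the transition state. The forecaster pictured a path in two distinguishable stages through one saddle. It expected the bond changes to crowd toward the product side, with a transition state that should lie late.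

Now we walk the path, and we need our conventions on the board. Unless something else is named, an energy here is an electronic energy at B3LYP-D3(BJ)/def2-SVP in the gas phase, and a barrier is counted from the complex of the two partners. By bond order is meant the Wiberg bond order in the IAO basis.

We put a finger on C9 and C4, and on H6 between O6 and O3. 24% into the stretch of the path in which the bonds change, the electronic energy at B3LYP-D3(BJ)/def2-SVP in the gas phase stands at 59.6 kcal/mol above the complex of the two partners; C1-H4 is 2.06 Å long (bond order 0.04), C9-C4 is 1.82 Å long (0.47), O3-H6 is 1.42 Å long (0.22), C4-H4 is 1.11 Å long (0.84), O6-H6 is 1.03 Å long (0.64).

Where does the transition state lie? The transition state lies at 49% of the stretch of the path in which the bonds change. The blind forecast that the transition state would be late does not hold: judged by how far the bond changes have come at the transition state, 55% on average (under 40% early, over 60% late), the transition state is central; the per cent of the stretch says where it lies on the way, which is another measure.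

For that saddle point the calculation gives a 68.1 kcal/mol barrier in electronic energy above the complex of the two partners at ωB97M-V/def2-TZVP//B3LYP-D3(BJ)/def2-SVP in the gas phase. The path itself has a 69.6 kcal/mol barrier in electronic energy above the complex of the two partners at B3LYP-D3(BJ)/def2-SVP in the gas phase. For the height of the saddle, the blind forecast of 52.0 kcal/mol for the barrier in electronic energy above the complex of the two partners at B3LYP-D3(BJ)/def2-SVP in the gas phase came out 17.6 kcal/mol too low.

Do the bonds change together or one after the other? The blind forecast that O3-H6 would change before C1-H4 along the path holds: along the path O3-H6 changes before C1-H4. Along the path O3-H6 and O6-H6 change together, and along the path C4-H4 and C1-H4 change together. We can put marks on the board for two of them: C9-C4 reaches half of its change at 21% of the stretch of the path in which the bonds change, and C1-H4 reaches half of its change at 81% of that stretch. As for the profile as a whole, the blind forecast that the path would run in two stages does not hold: the path runs in one stage.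

The atoms to watch now are H4, C4 and C1. 99% into the stretch of the path in which the bonds change, the electronic energy at B3LYP-D3(BJ)/def2-SVP in the gas phase stands at 29.9 kcal/mol above the complex of the two partners; C1-H4 is 1.14 Å long (bond order 0.82), C9-C4 is 1.55 Å long (0.88), O3-H6 is 0.98 Å long (0.75), C4-H4 is 1.71 Å long (0.07), O6-H6 is 1.73 Å long (0.10). At 99% of that stretch the path is not yet at its end: the energy there lies 21.6 kcal/mol above the minimum at the product end of the path. We end with a reaction energy of 8.3 kcal/mol in electronic energy between the minima at the two ends of the path at B3LYP-D3(BJ)/def2-SVP in the gas phase.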